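Read from the drawn structures, the reaction `[BH3-:5][NH3+:8].N#CC/[N:2]=[CH:4]/c1ccccc1>>[BH2:5][NH2:8].N#CC[NH:2][CH2:4]c1ccccc1` brings together two partners with different substituents at their reacting atoms. In the left-hand partner, B5 carries three hydrogens, H5 among them, and N8 carries three hydrogens, H8 among them. These two atoms are bonded to each other and otherwise to hydrogen alone, with a formal negative charge drawn on B5 and a formal positive charge on N8. In the other partner, C4 is doubly bonded to N2 and also carries one hydrogen and a phenyl ring, which stands directly on C4. N2 carries a cyanomethyl group: a methylene carbon stands directly on N2, and the cyano group stands on that methylene carbon, one atom removed from N2.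

As drawn, from left to right, this step is a transfer of two hydrogens from an amine borane to an imine.

Two bonds form in this step, H8-N2 and H5-C4. Two bonds break, H8-N8 and B5-H5. H8 passes from N8 to N2, and H5 passes from B5 to C4. The two hydrogens start on neighbouring atoms, B5 and N8, and end on neighbouring atoms, C4 and N2. C4-N2 drops to a single bond. On the right-hand side, C4 is a methylene carbon with two hydrogens, one of them the former H5, and it stands between the phenyl ring and N2. N2 is now a secondary amine nitrogen, bonded to C4, to the methylene carbon of the cyanomethyl group and to the former H8. The phenyl ring and the cyanomethyl group keep their connections throughout. In the second product, B5 holds two hydrogens and N8 holds two hydrogens, and the drawn formal charges are gone from both atoms. B5-N8 is drawn as a single bond on both sides of the arrow. The reacting atoms are therefore six: B5, N8 and their two hydrogens H5 and H8 on one partner, C4 and N2 on the other.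

Energies are electronic, at B3LYP-D3(BJ)/def2-SVP in the gas phase, counted from the complex of the two partners; how far a bond has come means the share made of its change in Wiberg bond order between the path's two ends. 17.7 kcal/mol is the barrier, -20.7 kcal/mol the reaction energy. The saddle point has H8-N2 at 1.42 Å (bond order 0.34), H5-C4 at 1.40 Å (bond order 0.42), H8-N8 at 1.19 Å (bond order 0.56) and B5-H5 at 1.39 Å (bond order 0.50). The 36 steps of its class, computed alike, have a median of 38% for how far the four forming and breaking bonds have come at the saddle point, and eight of ten lie between 36% and 41%; here it is 42% on the mean: this step lies at the upper edge of that span. Up to a reaction energy of -19.1 kcal/mol, their median, these steps make up the more downhill half, with saddle points at a median of 38%; the other half at 38%: in this class the two halves do not part clearly; this step is of the more downhill half. Three classes, computed alike and ordered by their median reaction energies, each with that median and, behind it, the median of how far the bonds have come at its saddle points: an addition of a singlet carbene to an alkyne (a cyclopropene forms), 45 steps: -66.8 kcal/mol, 26%; this step's class, 36 steps: -19.1 kcal/mol, 38%; a retro-Diels-Alder loss of an alkyne from a 7-oxanorbornadiene to a furan, 90 steps: +11.2 kcal/mol, 60%.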